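`CC(C)CC[C@:9]1([N:6](C)C)[N:5]=[N:7]1`

Bonds to make and break: C9-N5 and C9-N7 break, and N5-N7 and C9-N6 are the other two to keep an eye on, all in `CC(C)CC[C@:9]1([N:6](C)C)[N:5]=[N:7]1>>CC(C)CC[C:9][N:6](C)C.[N:5]#[N:7]`. As drawn, from left to right, this step is a loss of dinitrogen from a diazirine to a carbene.

Left side of the arrow. The reactant holds a three-membered ring of C9, N5 and N7, with N5 and N7 joined by a double bond. C9 is the one carbon of that ring, and it has four bonds and no hydrogen: one each to N5 and N7, one to the amine nitrogen N6, and one to a carbon of the side chain. N6 carries two methyl groups, which makes it a dimethylamino group with no hydrogen on the nitrogen. The side chain is isopentyl: two methylene units out from C9, then a carbon bearing two methyl groups and one hydrogen. None of the chain's atoms carries a label, and its bonds stay as drawn.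

Right side of the arrow: two separate species. C9-N5 breaks and C9-N7 breaks, which opens the ring at both of its bonds to carbon and releases N5 and N7 as a molecule of their own. N5-N7 rises to a triple bond. No bond forms between atoms that were unbonded on the left. C9-N6 is drawn as a single bond on both sides. C9 now bears two bonds, one to N6 and one to the chain, and this two-coordinate C9 is the carbene centre. Both products are drawn neutral.

Electronic energies in the gas phase, barriers from the reactant at its lowest located minimum; both levels on geometries from B3LYP-D3(BJ)/def2-SVP. This step's barrier reads 17.2 kcal/mol at B3LYP-D3(BJ)/def2-SVP and 13.6 kcal/mol at B3LYP-D3(BJ)/def2-TZVP, a move by -3.6 kcal/mol. The class's own record, 53 steps computed alike: a median move of -4.3 kcal/mol, eight of ten from -5.3 kcal/mol to -3.4 kcal/mol: this step lies inside that span. A next step of this class computed alike: its barrier at B3LYP-D3(BJ)/def2-SVP plus the class's median, give or take 1.0 kcal/mol, is what to expect at B3LYP-D3(BJ)/def2-TZVP: it held in eight of ten or more of these steps. On this step itself 17.2 kcal/mol with the median added gives 12.9 kcal/mol, 0.7 kcal/mol from the 13.6 kcal/mol at B3LYP-D3(BJ)/def2-TZVP: within that allowance; without the median added the miss is 3.6 kcal/mol; this step is itself among the 53 steps counted.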